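`C[CH:9]1[C:8](=O)[NH:6][CH:4]1C`

The ring of atoms in which the bonds change holds C4, N6, C8 and C9, as this reaction draws them: `C[CH:9]1[C:8](=O)[NH:6][CH:4]1C>>[H]/[N:6]=[CH:4]/C.C[CH:9]=[C:8]=O`. The bonds that change in this step: a carbon-carbon bond breaks, a carbon-nitrogen bond breaks, a carbon-carbon single bond becomes a double bond and a carbon-nitrogen single bond becomes a double bond; the members of its class, steps that start from one molecule, drawn from two public data sets and recomputed here, share this pattern. Of a structure only the changing bonds, and which of them have an atom in common, decide on membership; 9 non-hydrogen atoms is the largest member's size.

What is the starting molecule? It is a cyclic amide with a four-membered ring, in which C4 is bonded to N6 and to C9, and C8 is bonded to N6 and to C9. C8 is the carbonyl carbon and N6 is the amide nitrogen.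

What sits on the reacting atoms? C4 bears a methyl group and a hydrogen, and C9 bears the same pair. N6 bears one hydrogen. C8 bears the carbonyl oxygen.

Which bonds are lost? C4-C9 breaks and N6-C8 breaks. These two ring bonds have no atom in common, so the ring opens and the molecule parts into two fragments.

What is new in the products? C4-N6 rises to a double bond, and this fragment is an imine: C4 now bears its methyl group, a hydrogen and the double bond to N6, and N6 bears a hydrogen and that double bond. C8-C9 rises to a double bond, and this fragment is a ketene: C8 now bears two double bonds, one to C9 and one to oxygen.

What do the reacting atoms form on the way? At the transition state, C4, N6, C8 and C9 form a ring of four atoms.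

Measured from the minimum at the reactant end of the path, the two barriers share one level, B3LYP-D3(BJ)/def2-SVP, which also gave geometries and harmonic frequencies; the gas counts as ideal, 1 atm, 298.15 K; in this class one molecule passes through the saddle point. The Gibbs free energy of activation is the electronic barrier plus the changes in zero-point energy and thermal enthalpy, plus the entropy term, which is minus the temperature times the change in entropy. The electronic barrier of this step, 69.4 kcal/mol, becomes 65.9 kcal/mol in free energy: the correction amounts to -3.5 kcal/mol. -0.7 kcal/mol is the entropy term by itself: translation and nearly all rotation of the single molecule carry through to the saddle point unchanged. Among 77 steps of this class the correction runs from -4.7 kcal/mol to -2.2 kcal/mol in four cases of five, with -3.5 kcal/mol as its median; the step told here lies inside that range. A margin of 1.3 kcal/mol around the electronic barrier less 3.5 kcal/mol took in at least four in five of these steps: keep it for a further step. Checked on this step itself: 65.9 kcal/mol from the rule, 65.9 kcal/mol from the calculation, a distance of 0.0 kcal/mol, inside the margin.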